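`FC(F)(F)[C:2]1=[C:9](C(F)(F)F)[C@@:6]2(c3cccc(Cl)c3)O[C@@H:4]1[CH:1]=[CH:5]2`

Read from the structures as drawn, the reactant is a bicyclic skeleton with an oxygen bridge between C6 and C4. C6 carries the chlorophenyl group, C4 a single hydrogen, and C1 and C5, the bare alkene bridge, one hydrogen each. Next to the bridgeheads, C9 and C2 each carry a trifluoromethyl group. The step is drawn as `FC(F)(F)[C:2]1=[C:9](C(F)(F)F)[C@@:6]2(c3cccc(Cl)c3)O[C@@H:4]1[CH:1]=[CH:5]2>>FC(F)(F)[c:2]1[c:9](C(F)(F)F)[c:6](-c2cccc(Cl)c2)o[cH:4]1.[CH:5]#[CH:1]`. C6-C5 and C4-C1 break, so C1 and C5 leave as a two-carbon fragment. C6, C9, C2, C4 and the oxygen remain as a five-membered ring. As drawn, from left to right, this step is a retro-Diels-Alder loss of an alkyne from a 7-oxanorbornadiene to a furan.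

The forecaster reasoned that opening the bicyclic skeleton and gaining the furan would push the step forward. It reasoned that two sigma bonds would be lost for two additional pi bonds, and that this would weigh against the step. From this balance one would expect the products to lie above the reactant in electronic energy. The forecaster judged that the furan taking shape would ease the barrier, and that two sigma bonds breaking at once would work against that relief.

To put this in numbers, barriers are counted from the reactant at its lowest located minimum; unless something else is named they are given in electronic energy, in the gas phase, at ωB97M-V/def2-TZVP//B3LYP-D3(BJ)/def2-SVP. The calculation finds a 39.7 kcal/mol barrier in electronic energy above the reactant at its lowest located minimum at ωB97M-V/def2-TZVP//B3LYP-D3(BJ)/def2-SVP in the gas phase. The blind forecast of 32.0 kcal/mol for the barrier in electronic energy above the reactant at its lowest located minimum at ωB97M-V/def2-TZVP//B3LYP-D3(BJ)/def2-SVP in the gas phase lies 7.7 kcal/mol under the calculated value.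

A second starting point is the minimum at the reactant end of the path, and from there the saddle point carries a 39.7 kcal/mol barrier in electronic energy above the minimum at the reactant end of the path at ωB97M-V/def2-TZVP//B3LYP-D3(BJ)/def2-SVP in the gas phase.

Turning to the level of theory, the barrier in electronic energy above the reactant at its lowest located minimum in the gas phase, always with the saddle point and the minima on both sides as optimised at B3LYP-D3(BJ)/def2-SVP, comes to 34.0 kcal/mol at B3LYP-D3(BJ)/def2-SVP, 39.3 kcal/mol at PBE0-D3(BJ)/def2-SVP, 38.5 kcal/mol at PBE0-D3(BJ)/def2-TZVP, 41.3 kcal/mol at ωB97X-D/def2-SVP and 39.7 kcal/mol at ωB97M-V/def2-TZVP. Each of these can be held against the geometry's own level. For the first comparison, set against B3LYP-D3(BJ)/def2-SVP, PBE0-D3(BJ)/def2-SVP//B3LYP-D3(BJ)/def2-SVP raises the barrier, counted from the reactant at its lowest located minimum, by 5.3 kcal/mol, both in electronic energy in the gas phase. Next in line, set against B3LYP-D3(BJ)/def2-SVP, PBE0-D3(BJ)/def2-TZVP//B3LYP-D3(BJ)/def2-SVP raises the barrier, counted from the reactant at its lowest located minimum, by 4.4 kcal/mol, both in electronic energy in the gas phase. Finally, set against B3LYP-D3(BJ)/def2-SVP, ωB97X-D/def2-SVP//B3LYP-D3(BJ)/def2-SVP raises the barrier, counted from the reactant at its lowest located minimum, by 7.3 kcal/mol, both in electronic energy in the gas phase.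

The step leads to the furan and the two-carbon fragment. The path ends with a reaction energy of 10.4 kcal/mol in electronic energy between the minima at the two ends of the path at ωB97M-V/def2-TZVP//B3LYP-D3(BJ)/def2-SVP in the gas phase. The geometry's own level has a reaction energy of 6.5 kcal/mol in electronic energy between the minima at the two ends of the path at B3LYP-D3(BJ)/def2-SVP in the gas phase. The relaxed products show a reaction energy of 14.5 kcal/mol in electronic energy between the separate, relaxed molecules of the two sides at ωB97M-V/def2-TZVP//B3LYP-D3(BJ)/def2-SVP in the gas phase. The blind forecast of 12.0 kcal/mol for the reaction energy in electronic energy between the separate, relaxed molecules of the two sides at ωB97M-V/def2-TZVP//B3LYP-D3(BJ)/def2-SVP in the gas phase lies 2.5 kcal/mol under the calculated value.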